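The question is how high the barrier of the step `COC(=O)C[N+:2](=[CH2:8])[O-:5].Clc1ccc([C:3]#[CH:1])cc1>>COC(=O)C[N:2]1[CH2:8][CH:1]=[C:3](c2ccc(Cl)cc2)[O:5]1` stands and what its transition state looks like. The forecaster could see the structures and the bonds that change, and it could see no number of the calculation. As drawn, from left to right, this step is a 1,3-dipolar cycloaddition of a nitrone to an alkyne. Partner A is `[CH2:8]=[N+:2]([O-:5])CC(=O)OC`, which bears N2, O5 and C8, and partner B is `[CH:1]#[C:3]c1ccc(Cl)cc1`, which bears C1 and C3. C8 is the methylene end of partner A, and O5 is its oxygen. C1 is the terminal alkyne carbon of partner B, and C3 carries the para-chlorophenyl ring. Two bonds form, C8-C1 and O5-C3, and C8-N2 drops to a single bond. C1-C3 is drawn triple in partner B and double in the product. The product `COC(=O)C[N:2]1[CH2:8][CH:1]=[C:3](c2ccc(Cl)cc2)[O:5]1` holds a five-membered ring of N2, C8, C1, C3 and O5.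

The forecaster mistook the open methylene carbon C8 for the nucleophilic end, which in a nitrone is the oxygen. On that premise it expected the terminal carbon C1 to be the natural place for attack by C8. It reasoned that the aryl group on C3 would keep the oxygen O5 further away. From this the forecaster inferred a length for C8-C1 and a length for O5-C3. The forecaster judged that the ester group would act only weakly, since a methylene group would separate it from the reacting centres. It thought the para-chlorophenyl group would leave the alkyne reasonable but not strongly activated. The forecaster argued that a real barrier would remain, because the linear alkyne would have to bend and the dipole would lose conjugation. It pictured an early transition state, with both forming bonds still long and the alkyne only partly bent.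

The optimised saddle point has a single imaginary frequency of 393i cm-1 and a C8-C1 distance of 2.16 Å at the transition state. The forecast of 2.20 Å for C8-C1 was 0.04 Å too long, which counts as a hit. On the oxygen side the computed structure has an O5-C3 distance of 2.28 Å. The forecast of 2.42 Å for O5-C3 was 0.14 Å too long, which counts as a hit. In the product ring come a C8-C1 distance of 1.51 Å at the product end of the path and an O5-C3 distance of 1.38 Å. Along the path the bonds change in one stage.

Next comes the bonding at the saddle point. The charges are IAO charges and the bond orders are of Wiberg's kind, in the IAO basis, at B3LYP-D3(BJ)/def2-SVP. The forming bonds appear as C8-C1 with a bond order of 0.35 at the transition state and O5-C3 with a bond order of 0.24. The bonds already drawn in the partners show C8-N2 with a bond order of 1.39, C1-C3 with a bond order of 2.46 and N2-O5 with a bond order of 1.25. C8-C1 has covered 34% of the way to its product bond order, and O5-C3 has covered 23% of the way to its product bond order. On average the two forming bonds stand at 29% of their change in bond order. The blind forecast that the transition state would be early holds: the transition state is early.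

Now the flow of charge between the two molecules. Partner A has given up 0.03 e of charge at the transition state, and partner B has taken up 0.03 e of charge at the transition state. For the frontier orbitals, the gap from the HOMO of partner B to the LUMO of partner A at B3LYP-D3(BJ)/def2-SVP, 5.8 eV, is larger than the gap from the HOMO of partner A to the LUMO of partner B at B3LYP-D3(BJ)/def2-SVP, 4.8 eV.

The energies remain. Energies are given in electronic energy at ωB97M-V/def2-TZVP//B3LYP-D3(BJ)/def2-SVP in the gas phase and a barrier is counted from the complex of the two partners, unless something else is named. The step as a whole has a reaction energy that comes to -49.6 kcal/mol in electronic energy between the minima at the two ends of the path at ωB97M-V/def2-TZVP//B3LYP-D3(BJ)/def2-SVP in the gas phase. The climb to the saddle point comes last. On the geometries optimised at B3LYP-D3(BJ)/def2-SVP, the saddle point's and those of the minima on both sides, the barrier in electronic energy above the complex of the two partners in the gas phase comes to 12.6 kcal/mol at B3LYP-D3(BJ)/def2-SVP, 11.0 kcal/mol at PBE0-D3(BJ)/def2-SVP, 16.8 kcal/mol at ωB97X-D/6-311+G(d,p), 17.4 kcal/mol at ωB97X-D/def2-TZVP and 15.5 kcal/mol at ωB97M-V/def2-TZVP. The blind forecast of 17.0 kcal/mol for the barrier in electronic energy above the complex of the two partners at ωB97M-V/def2-TZVP//B3LYP-D3(BJ)/def2-SVP in the gas phase was 1.5 kcal/mol too high, which counts as a hit.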